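`C[C@@H:2]1[CH:5]=[CH:8][CH2:4][S@@:7](=O)[O:6]1`

C4-S7 and C2-O6 are the bonds to watch in `C[C@@H:2]1[CH:5]=[CH:8][CH2:4][S@@:7](=O)[O:6]1>>C/[CH:2]=[CH:5]/[CH:8]=[CH2:4].O=[S:7]=[O:6]`. As drawn, from left to right, this step is a retro-hetero-Diels-Alder loss of sulfur dioxide from a sultine to a diene. The left side is one molecule, a six-membered ring running C2, C5, C8, C4, S7, O6. C5 and C8 share the ring's double bond. C2 carries a methyl group and one hydrogen and is a stereocentre; C4 is a methylene carbon. S7 is a stereocentre too, bonded to C4, to O6 and to an oxygen outside the ring, which it holds by a double bond. The right side is two molecules. One is the diene, a five-carbon chain with the methyl group and C8 trans across C5-C2 and with C4 as its methylene end. The other is sulfur dioxide, S7 with O6 and the second oxygen. C4-S7 and C2-O6 are gone there. C8-C5 drops to a single bond, while C4-C8, C5-C2 and O6-S7 each rise to a double bond. The geometries come from B3LYP-D3(BJ)/def2-SVP and stay the same at both levels; the comparison is of electronic energies in the gas phase; a reaction energy is the difference between the separate, relaxed molecules of the two sides. The reaction energy of this step is 14.7 kcal/mol at B3LYP-D3(BJ)/def2-SVP, 4.7 kcal/mol at B3LYP-D3(BJ)/def2-TZVP, a shift of -10.0 kcal/mol. Over 326 counted steps of this class, shifts run from -11.6 kcal/mol to -10.1 kcal/mol in eight cases of ten, with a median of -10.8 kcal/mol; this step is among those counted and lies over that span. As to a further step of the class, take 10.8 kcal/mol off its reaction energy at B3LYP-D3(BJ)/def2-SVP to estimate the one at B3LYP-D3(BJ)/def2-TZVP; 0.8 kcal/mol is the margin, that span's farthest reach from its median; that margin is on the change of level alone. Worked on this step, 14.7 kcal/mol less 10.8 kcal/mol makes 3.9 kcal/mol; at B3LYP-D3(BJ)/def2-TZVP the calculation gives 4.7 kcal/mol, a gap of 0.8 kcal/mol, inside the margin; since the margin is the span's longer side, a step beyond the end nearer the median can still lie inside it.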